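I start with the drawing. `c1ccc(OCc2ccc(cn2)C(OC)=O)c(c1O)[CH:1]=[O:3].[C:5]([OH:8])([C@H]1[N:7](CCC1)/[CH:4]=[CH:9]/C)=O>>C(c1ncc(C(=O)OC)cc1)Oc1c([C@@H:1]([C@@H:9](C)/[CH:4]=[N+:7]2/CCC[C@H]2[C:5]([O-:8])=O)[OH:3])c(O)ccc1` C1 is the aldehyde carbon of the substrate, double-bonded to O3. Its ring carbon has a hydroxyl-bearing neighbour on one side and an ether-bearing neighbour on the other. In the propanal proline enamine, C9 carries a methyl group and is double-bonded to C4. C4 is bonded to N7. The propanal proline enamine holds a five-membered ring, and N7 belongs to it. The ring carbon next to N7 carries the carboxylic acid group, with C5 as its carbon and H8 on O8.

As drawn, the step is an addition of a proline enamine to an aldehyde.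

Now I list the changes. C1-C9 forms. O3-H8 forms. H8-O8 breaks. C1-O3 becomes a single bond. C4-C9 becomes a single bond. N7-C4 becomes a double bond. In the product, N7 bears a positive charge and O8 a negative one.

I have three questions. How large is the barrier? What happens to it when I change the kind of energy? From where do I count it?

I fix the terms: gas-phase electronic energy is meant, measured from the separated molecules, unless said otherwise. The neural network potential OrbMol v2 yielded structures and energies. The computation gives a barrier of 5.5 kcal/mol in electronic energy above the separated molecules. The barrier belongs to a single starting conformer.

Next I take the kind of energy. The barrier from the separate molecules climbs by 16.0 kcal/mol as free energy (298 K, 1 atm, Grimme's treatment of low modes) replaces electronic energy. Low modes after Grimme means that each vibration's entropy lies between that of a harmonic oscillator and that of a free rotor, the softer vibration lying closer to the rotor, while zero-point energy and enthalpy stay harmonic. So I write down a barrier of 21.5 kcal/mol in free energy above the separated molecules.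

Now the zero. The two partners can stand apart, or they can lie against each other. I take the second case and find a barrier of 16.6 kcal/mol in electronic energy above the complex of the two partners. Counting from the complex of both partners instead of the separate molecules puts 11.1 kcal/mol on the electronic barrier. For the same saddle point I also note a barrier of 17.8 kcal/mol in free energy above the complex of both partners.

Where does the step lead? It has a reaction energy of 1.6 kcal/mol in electronic energy from one end of the path to the other (counted from the reactants' complex, not from the separate molecules). The potential imitates ωB97M-V/def2-TZVPD. The energy of the saddle point was lowered by three tenths of a kcal/mol, a shift fitted to DFT on similar steps. Electronic energies include no zero-point energy, and a hydrogen moves in this step.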